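Which groups sit on or next to the reacting atoms of `Cl[C:3]1=[CH:1]CC[CH:6]=[CH:5]1.N#C[C:7]#[C:9]C#N>>N#C[C:7]1=[C:9](C#N)[C@@H:6]2CC[C@H:1]1[C:3](Cl)=[CH:5]2`? The six-membered ring of `Cl[C:3]1=[CH:1]CC[CH:6]=[CH:5]1` carries chlorine on C3, and C3 is bonded directly to C1. C1 and C6 each bear one hydrogen and one methylene group, and these two methylene groups are bonded to each other, which closes the ring. C5 bears one hydrogen and stands between C3 and C6. In `N#C[C:7]#[C:9]C#N`, C7 and C9 are joined by the triple bond, and each bears one cyano group.

As drawn, from left to right, this step is a Diels-Alder reaction with an alkyne as the dienophile.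

Where are the ends of the diene? The ring holds two double bonds, C1-C3 and C5-C6, linked through the single bond C3-C5. The ends are C1 and C6. The chlorine stands on an inner carbon of the diene, next to the end C1, while the end C6 has the unsubstituted inner carbon C5 as its neighbour. The two alkyne carbons carry the same group.

Which bonds change? Two bonds form: C1-C7 and C6-C9. C3-C5 rises to a double bond. C1-C3 drops to a single bond. C5-C6 drops to a single bond. C7-C9, a triple bond in the alkyne, is a double bond in the product. At the saddle point the reacting atoms C1, C3, C5, C6, C9 and C7 form a ring of six atoms.

What is new in the product? A second six-membered ring now runs through C7 and C9. C1 and C6 have become bridgeheads, linked by three bridges: the chlorine-bearing double bond C3-C5, the double bond C7-C9 with its two cyano groups, and the two methylene groups.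

Gas phase, electronic energies, barriers from the separated molecules; the geometries come from B3LYP-D3(BJ)/def2-SVP. Between B3LYP/def2-SVP and B3LYP-D3(BJ)/def2-SVP this step's barrier moves by -10.5 kcal/mol: from 20.0 kcal/mol to 9.5 kcal/mol. Among the 78 steps of its class computed alike the median move is -8.5 kcal/mol; between -9.8 kcal/mol and -7.3 kcal/mol lie eight of ten: this step lies under the lower end of that span. The barrier at B3LYP/def2-SVP with the class's median added came within 1.3 kcal/mol of the barrier at B3LYP-D3(BJ)/def2-SVP in eight of ten or more of these steps: allow for as much on a next step of the class. For this step the sum did not come within the allowance: 11.5 kcal/mol, 2.0 kcal/mol from its barrier at B3LYP-D3(BJ)/def2-SVP; taken as it is, the barrier at B3LYP/def2-SVP misses that at B3LYP-D3(BJ)/def2-SVP by 10.5 kcal/mol; this step is one of the 78 steps counted.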